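`CC(=O)[N-:8]/[N+:1](C)=[N:3]/C.C[C:9](CC#N)=[CH2:5]`

An acetyl group stands on N8, a methyl group stands on each of N1 and N3, C9 bears a methyl group and a cyanomethyl group, and C5 is a methylene end: `CC(=O)[N-:8]/[N+:1](C)=[N:3]/C.C[C:9](CC#N)=[CH2:5]>>CC(=O)[N:8]1[N:1](C)[N:3](C)[C@@:9](C)(CC#N)[CH2:5]1`. The step drawn here, read from left to right, is a 1,3-dipolar cycloaddition of an azimine to an alkene. The azimine `C/[N:3]=[N+:1](\C)[N-:8]C(C)=O` is an open chain of three nitrogen atoms, N8, N1 and N3, with a formal negative charge on N8, a formal positive charge on N1 and a double bond between N1 and N3. The alkene `[CH2:5]=[C:9](C)CC#N` has its double bond between C9 and C5. The product `CC(=O)[N:8]1[CH2:5][C@:9](C)(CC#N)[N:3](C)[N:1]1C` is a neutral five-membered ring of three nitrogen atoms and two carbon atoms. Two bonds form: N3-C9 joins the methyl-bearing end of the nitrogen chain to the disubstituted alkene carbon, and N8-C5 joins the acetyl-bearing end to the methylene carbon. N3-N1 drops to a single bond, and C9-C5 drops to a single bond. No bond breaks in the drawing. In the product, C9 is a stereocentre with its configuration drawn. The comparison is of electronic energies in the gas phase; the geometries come from B3LYP-D3(BJ)/def2-SVP and stay the same at both levels; a reaction energy is the difference between the separate, relaxed molecules of the two sides. At B3LYP/def2-SVP this step's reaction energy is -35.8 kcal/mol; at B3LYP-D3(BJ)/def2-SVP it is -47.1 kcal/mol: a shift of -11.3 kcal/mol. For this class (232 counted steps), the same change of level shifts the reaction energy by -9.4 kcal/mol in the median, by -10.9 kcal/mol to -7.8 kcal/mol in eight of ten; among those counted, this step lies under that span. As to a further step of the class, take 9.4 kcal/mol off its reaction energy at B3LYP/def2-SVP to estimate the one at B3LYP-D3(BJ)/def2-SVP, usually to within 1.6 kcal/mol (how far the span above reaches from its median); the margin is on the shift between the two levels alone, not on how accurate either level is. On this step: -35.8 kcal/mol less 9.4 kcal/mol gives -45.2 kcal/mol; the calculation at B3LYP-D3(BJ)/def2-SVP has -47.1 kcal/mol; the difference, 1.9 kcal/mol, is outside the margin.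

How often such an estimate holds was counted on some computed cases of the class; for further cases it may hold less often.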